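The forecaster saw the structures, the bonds that change, the level, the medium and the question asked. It saw no number of the calculation: no distance, no bond order and no energy.

The reaction as drawn is `C(C(F)(F)F)O[C@@:7]([NH2+:10]CCC)([C@@H](OCc1c2nc(O)c(nc2cc(c1)[N+]([O-])=O)O)C)[O-:8].[nH:1]1[c:4](cccc1)=[O:5]>>n1c(O)c(nc2c1c(cc(c2)[N+]([O-])=O)CO[C@@H](C)[C@:7]([OH:8])([NH:10]CCC)OCC(F)(F)F)O.c1[n:1][c:4]([OH:5])ccc1`. What happens here is a proton relay via 2-pyridone that turns a zwitterionic tetrahedral adduct into the neutral form. In the substrate, C7 is a tetrahedral carbon bonded to N10, to O8, to the oxygen of a trifluoroethoxy group and to a carbon that bears a methyl group and an ether oxygen. That ether oxygen leads through a methylene group to a fused bicyclic ring system with a nitro group and two hydroxyl groups. N10 carries a propyl group and two hydrogens, one of them H10, and has a positive formal charge. O8 has a negative formal charge. The pyridone is a six-membered ring. N1 bears H1, and C4 is bonded to N1 and to O5. Two bonds form, O8-H1 and H10-O5, and two break, N10-H10 and N1-H1. On the product side, the former H1 sits on O8 and the former H10 on O5, and both formal charges are gone.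

The forecaster reasoned that charge separation across a single carbon would be very costly in the gas phase. It reasoned that the oxyanion should be strongly basic and the ammonium proton acidic. It expected the pyridone to be both a good donor and a good acceptor. It judged that neutralising the two charges should be strongly downhill even after paying for what it mistook for the less favourable tautomer (in the gas phase the free hydroxypyridine is slightly more stable than the pyridone). The forecaster inferred an early transition state from that driving force. It expected the loss of zero-point energy in the two stretching modes to reduce the barrier further.

The forecaster expected the two transfers to be asynchronous. It reasoned that H1 should move first because the oxyanion would supply the strongest driving force. It expected N1-H1 to be stretched beyond its normal length. It expected H10 to stay closer to N10 and to be strongly engaged with O5. It reasoned that the basicity of O5 should rise with the loss of the proton from N1.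

Energies and structures are those of a neural network potential named OrbMol v2. The zero is the reactant-side minimum, with gas-phase free energy (Grimme's treatment of low modes, 298 K, 1 atm); at the reactant end the molecules lie together as a single complex. For this step the calculation yields a barrier that comes to 3.7 kcal/mol. The blind guess of 2.5 kcal/mol for the barrier came out 1.2 kcal/mol too low. The step carries a reaction energy that comes to -1.7 kcal/mol from the first minimum to the last, where the products stay together as one complex. At this level and between these minima, the step is less downhill than the forecaster expected. Just one starting arrangement and conformer of the partners was followed.

GFN2-xTB gave the bond orders, of Wiberg's kind. Around the hydrogen H1, the saddle point has N1-H1 with a bond order of 0.32 in the transition state and O8-H1 with a bond order of 0.54. Around the hydrogen H10, the same structure has N10-H10 with a bond order of 0.66 and H10-O5 with a bond order of 0.22. Among the heavy atoms, it has C7-O8 with a bond order of 1.11 and O5-C4 with a bond order of 1.39.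

The distances come next. The reactants carry an N10-H10 distance of 1.03 Å at the reactant end of the path and an N1-H1 distance of 1.05 Å at the path's start. The optimised saddle point has an N10-H10 distance of 1.12 Å at the transition state and an N1-H1 distance of 1.39 Å in the transition state. The guess of 1.25 Å for N1-H1 came out 0.14 Å too short. The products carry an O8-H1 distance of 0.99 Å at the path's product end and an H10-O5 distance of 0.99 Å at the product end of the path. The saddle point shows O8-H1 at 1.12 Å at the transition state and an H10-O5 distance of 1.46 Å in the transition state. The forecast of 1.40 Å for H10-O5 proved 0.06 Å too short. The potential imitates ωB97M-V/def2-TZVPD. A correction fitted to DFT on related steps lowered the energy of the saddle point by three tenths of a kcal/mol.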